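`CS(=O)(=O)[N:3]=[N+:4]=[N-:7].Cc1ccc(C[C:2]#[CH:1])cc1`

What does it take to make the bonds N3-C2 and N7-C1 in `CS(=O)(=O)[N:3]=[N+:4]=[N-:7].Cc1ccc(C[C:2]#[CH:1])cc1>>Cc1ccc(C[c:2]2[n:3](S(C)(=O)=O)[n:4][n:7][cH:1]2)cc1`, and what barrier does the step have?

The step drawn here, read from left to right, is a 1,3-dipolar cycloaddition of an azide to an alkyne.

Two bonds have to be made, N3-C2 and N7-C1, and none has to be broken. The azide is methanesulfonyl azide, `CS(=O)(=O)[N:3]=[N+:4]=[N-:7]`: a chain of three nitrogens, N3, N4 and N7, in which N3 is bound to the sulfur of the methanesulfonyl group, N4 carries the formal positive charge and the terminal N7 carries the formal negative charge. The sulfur bears two oxygens and a methyl group. The alkyne is `[CH:1]#[C:2]Cc1ccc(C)cc1`, a terminal alkyne: C1 bears a hydrogen, and C2 bears a methylene group that leads to a benzene ring with a methyl group in the para position. C2-C1 is a triple bond in this molecule and a ring bond in the product. The product, `Cc1ccc(C[c:2]2[cH:1][n:7][n:4][n:3]2S(C)(=O)=O)cc1`, has a new five-membered triazole ring made up of N3, N4, N7, C1 and C2, and it carries no formal charges. In that ring N3 bears the methanesulfonyl group, C2 next to it bears the para-methylbenzyl group, C1 keeps its hydrogen, and N4 and N7 bear no substituent.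

Barriers from the complex of the two partners, in electronic energy, in the gas phase, on geometries optimised at B3LYP-D3(BJ)/def2-SVP.

At M06-2X/def2-TZVP this step's barrier is 25.8 kcal/mol, at ωB97M-V/def2-TZVP 23.1 kcal/mol: a move by -2.7 kcal/mol.

For that change the class's median is -2.3 kcal/mol over 34 steps computed alike; eight of ten lie between -2.7 kcal/mol and -1.9 kcal/mol; this step lies at the lower edge of that span.

For a next step of this class computed alike, add the class's median to its barrier at M06-2X/def2-TZVP and allow 0.4 kcal/mol either way for the barrier at ωB97M-V/def2-TZVP: of the steps counted, eight of ten or more bear that out.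

Taken as it is, this step's barrier at M06-2X/def2-TZVP misses the one at ωB97M-V/def2-TZVP by 2.7 kcal/mol; adding the median gives 23.5 kcal/mol and leaves 0.4 kcal/mol: within the allowance.

None of the 34 steps counted is this step.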